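Good morning, everyone; here is today's case, drawn with its labels: `CC(C)O[C@@H:6]1[CH2:5][C:8](=O)[CH2:1]1>>CC(C)O[CH:6]=[CH2:1].O=[C:8]=[CH2:5]`. Start on the left, with `CC(C)O[CH:6]1[CH2:5][C:8](=O)[CH2:1]1`. What do you see? You see a ring of four carbon atoms, and one of those carbons carries a carbonyl oxygen. Now read off the labels. C8 is the carbonyl carbon. C6 is the ring carbon that carries the isopropoxy group, joined through its oxygen, and it also carries one hydrogen. C1 and C5 are methylene groups, and each of them is bonded to both C6 and C8. So C6 and C8 have no bond between them: the two methylene groups link them.

What does the arrow ask of this ring? Look at the right-hand side, where the ring is gone and two separate molecules stand. One is `[CH2:1]=[CH:6]OC(C)C`, which holds C6 and C1, with the isopropoxy group still on C6. The other is `[CH2:5]=[C:8]=O`, which holds C5 and C8, with the oxygen still on C8. Which bonds have to go? C5-C6 breaks, and C1-C8 breaks. Trace the ring and you find that these two are opposite sides of it, with no atom in common. And what becomes of the two sides that remain? C6-C1 rises to a double bond, and C5-C8 rises to a double bond. No bond forms between atoms that were apart: every pair bonded on the right is bonded on the left. The isopropoxy group changes none of its own bonds. So one molecule splits into two. How high is the pass on the way there?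

Energies are electronic, at B3LYP-D3(BJ)/def2-SVP; the barrier is counted from the minimum at the reactant end of the path; each number in a solvent rests on single points at the gas-phase geometries and is set against the gas phase; 0.5 kcal/mol or less counts as about the same. The calculation finds a barrier of 37.8 kcal/mol in the gas phase. In acetonitrile the conductor-like model lowers the barrier by 5.5 kcal/mol and SMD lowers it by 4.7 kcal/mol. In toluene the conductor-like model lowers the barrier by 2.8 kcal/mol and SMD lowers it by 1.5 kcal/mol. Of the two solvents in the conductor-like model, acetonitrile gives the lower barrier, by 2.7 kcal/mol. Charges are IAO charges. The labelled atoms are C1, C5, C6 and C8, the four ring carbons as drawn, and at them C5-C6 and C1-C8 break, and C5-C8 and C6-C1 each rise to a double bond. Signs aside, the labelled atoms bear 0.14 e more charge at the transition state than at the reactant end of the path. Of every 100 steps computed alike whose labelled atoms bear over 0.10 e more charge, signs aside, at the transition state, acetonitrile in the conductor-like model lowers the barrier in 64, leaves it about the same in 20 and raises it in 16: this step is one of the 64 with the lower barrier; in SMD acetonitrile lowers this step's barrier.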